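The bonds to be made and broken are read from the drawn reaction `CC[S@@:6](=O)[O:4][CH2:7][C:3]#[C:1]CC(C)C>>CC[S:6](=O)(=[O:4])[C:1](CC(C)C)=[C:3]=[CH2:7]`: C1-S6 forms and C7-O4 breaks. The step drawn here, read from left to right, is a [2,3] rearrangement of a propargyl sulfinate to an allenyl sulfone. On the left, C7 carries O4, and O4 is joined to S6, which also bears an ethyl group. On the right, S6 is joined to C1, C1 keeps its alkyl chain, and C7 is the methylene end of the allene. C3-C7 rises to a double bond and O4-S6 rises to a double bond. C1-C3 is drawn triple on the left and double on the right. At the transition state, the reacting atoms S6, O4, C7, C3 and C1 form a ring of five atoms.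

How high is the saddle point of this step? And when one saddle point can be quoted in several ways, which number belongs to which kind of energy, which level and which medium?

For the figures that follow, energies are given in electronic energy at ωB97M-V/def2-TZVP//B3LYP-D3(BJ)/def2-SVP in the gas phase and a barrier is counted from the reactant at its lowest located minimum, unless something else is named. The calculation places the saddle point of the step at a 33.1 kcal/mol barrier in electronic energy above the reactant at its lowest located minimum at ωB97M-V/def2-TZVP//B3LYP-D3(BJ)/def2-SVP in the gas phase. That figure is the bare electronic energy, the start of the series.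

Zero-point energy comes in next, giving a 31.5 kcal/mol barrier in electronic energy with zero-point energy above the reactant at its lowest located minimum at ωB97M-V/def2-TZVP//B3LYP-D3(BJ)/def2-SVP in the gas phase. For comparison, at B3LYP-D3(BJ)/def2-SVP in the gas phase, electronic energy with zero-point energy in place of electronic energy lowers the barrier, counted from the reactant at its lowest located minimum, by 1.6 kcal/mol.

The enthalpy of activation is the difference in enthalpy between the saddle point and the reactant, each taken with its zero-point and thermal contributions. The calculation arrives at a 31.3 kcal/mol barrier in enthalpy above the reactant at its lowest located minimum at ωB97M-V/def2-TZVP//B3LYP-D3(BJ)/def2-SVP in the gas phase. In the same way, at B3LYP-D3(BJ)/def2-SVP in the gas phase, enthalpy in place of electronic energy lowers the barrier, counted from the reactant at its lowest located minimum, by 1.8 kcal/mol.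

Free energy is the next kind, and the saddle point now stands at a 32.6 kcal/mol barrier in free energy (harmonic, 1 atm) above the reactant at its lowest located minimum at ωB97M-V/def2-TZVP//B3LYP-D3(BJ)/def2-SVP in the gas phase. Here too a comparison exists: at B3LYP-D3(BJ)/def2-SVP in the gas phase, free energy (harmonic, 1 atm) in place of electronic energy moves the barrier, counted from the reactant at its lowest located minimum, by 0.5 kcal/mol: the two values count as about the same. The treatment of the low modes is a further choice, and it leads to a 32.1 kcal/mol barrier in free energy (low modes after Grimme, 1 atm) above the reactant at its lowest located minimum at ωB97M-V/def2-TZVP//B3LYP-D3(BJ)/def2-SVP in the gas phase. A change of standard state gives a 32.6 kcal/mol barrier in free energy (harmonic, 1 M) above the reactant at its lowest located minimum at ωB97M-V/def2-TZVP//B3LYP-D3(BJ)/def2-SVP in the gas phase. Its counterpart with the treated low modes is a 32.1 kcal/mol barrier in free energy (low modes after Grimme, 1 M) above the reactant at its lowest located minimum at ωB97M-V/def2-TZVP//B3LYP-D3(BJ)/def2-SVP in the gas phase. Beside these stands one comparison more: at B3LYP-D3(BJ)/def2-SVP in the gas phase, free energy (harmonic, 1 M) in place of electronic energy moves the barrier, counted from the reactant at its lowest located minimum, by 0.5 kcal/mol: the two values count as about the same.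

What do other levels give on these same structures? With the saddle point and the minima on both sides kept as optimised at B3LYP-D3(BJ)/def2-SVP, the barrier in electronic energy above the reactant at its lowest located minimum in the gas phase comes to 34.9 kcal/mol at B3LYP-D3(BJ)/def2-SVP, 31.7 kcal/mol at B3LYP-D3(BJ)/6-31G(d), 28.0 kcal/mol at PBE0-D3(BJ)/def2-TZVP and 33.1 kcal/mol at ωB97M-V/def2-TZVP. Each can be read against the geometry's own level. From B3LYP-D3(BJ)/def2-SVP to B3LYP-D3(BJ)/6-31G(d)//B3LYP-D3(BJ)/def2-SVP the barrier, counted from the reactant at its lowest located minimum, falls by 3.2 kcal/mol; both barriers are in electronic energy in the gas phase. Likewise, from B3LYP-D3(BJ)/def2-SVP to PBE0-D3(BJ)/def2-TZVP//B3LYP-D3(BJ)/def2-SVP the barrier, counted from the reactant at its lowest located minimum, falls by 6.9 kcal/mol; both barriers are in electronic energy in the gas phase.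

Two continuum models for each of two solvents come last. Going from the gas phase to a conductor-like polarizable continuum model of acetonitrile at B3LYP-D3(BJ)/def2-SVP, in electronic energy, lowers the barrier, counted from the reactant at its lowest located minimum, by 2.3 kcal/mol, and going from the gas phase to the SMD (solvation model based on density) continuum model of acetonitrile at B3LYP-D3(BJ)/def2-SVP, in electronic energy, lowers the barrier, counted from the reactant at its lowest located minimum, by 1.7 kcal/mol. Going from the gas phase to a conductor-like polarizable continuum model of toluene at B3LYP-D3(BJ)/def2-SVP, in electronic energy, lowers the barrier, counted from the reactant at its lowest located minimum, by 1.3 kcal/mol, while going from the gas phase to the SMD (solvation model based on density) continuum model of toluene at B3LYP-D3(BJ)/def2-SVP, in electronic energy, moves the barrier, counted from the reactant at its lowest located minimum, by 0.5 kcal/mol: the two values count as about the same.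

Where does the step lead? The path shows a -0.4 kcal/mol reaction energy in electronic energy between the minima at the two ends of the path at B3LYP-D3(BJ)/def2-SVP in the gas phase. It also shows a -12.2 kcal/mol reaction energy in electronic energy between the minima at the two ends of the path at ωB97M-V/def2-TZVP//B3LYP-D3(BJ)/def2-SVP in the gas phase.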